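If I swap the methoxymethyl group on the triple bond for a cyclopropyl group, what happens to this ring closure?

Start with what both reactions share. The same molecule, `CCC/C(C)=[S+]/[O-]`, meets a terminal triple bond in each, and the reacting atoms carry the same labels: `CCC/[C:4](C)=[S+:6]/[O-:1].COC[C:5]#[CH:7]>>CCC[C@@:4]1(C)[S:6][O:1][CH:7]=[C:5]1COC` is the methoxymethyl member and `CCC/[C:4](C)=[S+:6]/[O-:1].C1CC1[C:5]#[CH:7]>>CCC[C@:4]1(C)[S:6][O:1][CH:7]=[C:5]1C1CC1` is the cyclopropyl member. Read the labels across the arrow. C4 holds a methyl and a propyl group and is double-bonded to S6, and S6 holds O1. C5 and C7 are the two carbons of the triple bond, with the hydrogen on C7. Two bonds form in the same step, C4-C5 and O1-C7, and the atoms C4, S6, O1, C7 and C5 close into a ring of five. C4-S6 drops to a single bond, and C5-C7 ends as a double bond.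

Only one group differs, and it sits on C5, an atom that gains a bond. In `[CH:7]#[C:5]COC`, C5 bears a methylene linked to a methoxy oxygen. In `[CH:7]#[C:5]C1CC1`, C5 bears a three-membered carbon ring directly. Two things are open. How high is the barrier in each member? And what does each transition state look like at the two new bonds?

Unless the sentence names something else, read every energy as electronic energy at ωB97M-V/def2-TZVP on geometries from B3LYP-D3(BJ)/def2-SVP in the gas phase and every barrier as measured from the separated molecules. Going from the methoxymethyl member to the cyclopropyl member raises the barrier in electronic energy above the separated molecules at ωB97M-V/def2-TZVP//B3LYP-D3(BJ)/def2-SVP in the gas phase by 1.9 kcal/mol, from 24.9 kcal/mol to 26.8 kcal/mol.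

Now to the transition states, where the reacting atoms form a ring of five atoms in each member. The bond orders are of Wiberg's kind, in the IAO basis, at B3LYP-D3(BJ)/def2-SVP. The group stands on C5. The bond to ask about is C4-C5, and beside it O1-C7, at the other end of the triple bond. Which of them has come further? At the transition state of the methoxymethyl member, C4-C5 and O1-C7 are about equally far along, and C4-C5 and O1-C7 are about equally far along at the transition state of the cyclopropyl member. And where does each saddle point lie along its path? The transition state is early in both members. Set side by side, the two members are about the same in the mean share of their change in bond order that the two forming bonds have made, the share of its change in bond order that C4-C5 has made, the share of its change in bond order that O1-C7 has made and the synchronicity, all at the transition state.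

Where does each step end? It ends in the ring drawn on the right of each arrow, and the reaction energy in electronic energy between the separate, relaxed molecules of the two sides at ωB97M-V/def2-TZVP//B3LYP-D3(BJ)/def2-SVP in the gas phase for the cyclopropyl member, -46.8 kcal/mol, is higher than that for the methoxymethyl member, -48.9 kcal/mol.

A second pair of barriers stands beside the first pair: the barrier in electronic energy above the separated molecules at B3LYP-D3(BJ)/def2-SVP in the gas phase for the methoxymethyl member, 15.1 kcal/mol, is lower than that for the cyclopropyl member, 17.0 kcal/mol.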